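Start with the groups at the reacting atoms in the reaction as drawn: `C[C:1]#[N+:9][S-:4].CN(C)C(=O)[C:7]#[N:5]>>CN(C)C(=O)[c:7]1[s:4][n:9][c:1](C)[n:5]1`. The step drawn here, read from left to right, is a 1,3-dipolar cycloaddition of a nitrile sulfide to a cyano group. What sits at C1? A methyl group, on the carbon at one end of the nitrile sulfide. At the other end of that short chain stands S4, with a formal minus charge, and N9, between the two, carries the formal plus charge. And what sits at the cyano group of the second molecule? C7 bears the carbonyl carbon of a dimethylamide group, while N5 is a terminal nitrogen with no further substituent. You have two separate molecules on the left, then. What do you have on the right? One molecule with no formal charge on any atom, built on a five-membered ring of two carbons, two nitrogens and one sulfur. Which bonds are new? C1-N5 forms, joining the carbon that bears the methyl group to the cyano nitrogen, and S4-C7 forms, joining the sulfur to the carbon that bears the dimethylamide group. Which bonds are gone? The drawing has no bond that breaks outright. Look at C1-N9 and N5-C7, though: each is a triple bond on the left and a ring bond on the right.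

A reaction energy here is the product side's energy less the reactant side's, taken between the separate, relaxed molecules of the two sides; geometries, harmonic frequencies and energies are all computed at B3LYP-D3(BJ)/def2-SVP in the gas phase; the class is one in which two molecules become one; each species counts as an ideal gas at 1 atm, 298.15 K. This step's reaction energy: -55.6 kcal/mol in electronic energy, -38.9 kcal/mol in free energy; the correction is +16.7 kcal/mol. Two molecules end as one, so free motion has turned into vibration: the entropy term alone comes to +14.1 kcal/mol; beside the entropy term stands +2.6 kcal/mol of zero-point energy and thermal enthalpy. Taking every class together, over 22,021 computed steps in which two molecules become one, none larger than 28 non-hydrogen atoms, the median correction is +18.1 kcal/mol, four in five from +16.1 kcal/mol to +19.7 kcal/mol; without a class to go by, the estimate is the electronic reaction energy plus 18.1 kcal/mol, give or take 2.0 kcal/mol. That margin comes from the classes counted, most of them cycloadditions, and does not hold for every class: many steps that join two molecules add only about 15 kcal/mol. For the 61 steps counted in this class alone the correction has a median of +17.4 kcal/mol and spans +16.4 kcal/mol to +18.3 kcal/mol in four cases of five; the step told here stands inside that range. With the class known, add 17.4 kcal/mol to a further step's electronic reaction energy to get the one in free energy, with a margin of 1.0 kcal/mol, that range's farthest reach from its median; neither margin says how accurate a reaction energy is at this level: each measures the spread of the correction. Worked on this step, the rule by the count of molecules gives -37.5 kcal/mol; computed: -38.9 kcal/mol; 1.4 kcal/mol apart, inside the count's margin of 2.0 kcal/mol. The class's rule on this step: -55.6 kcal/mol plus 17.4 kcal/mol gives -38.2 kcal/mol, 0.7 kcal/mol from the computed -38.9 kcal/mol, inside the class's margin of 1.0 kcal/mol; the nearer estimate is the class's.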